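Read off `[CH2:2]=[S+:1][O-:7].Fc1cc(F)cc([C:5]#[CH:3])c1>>Fc1cc(F)cc([C:5]2=[CH:3][O:7][S:1][CH2:2]2)c1`, the bonds to be made are C2-C5 and O7-C3. Nothing on the drawing breaks outright: C2-S1 drops to a single bond, and the triple bond C5-C3 ends as a double bond. In the small partner, C2 is the methylene end and O7 is the oxygen end, with S1 between them. In the alkyne, C3 is the carbon that bears hydrogen, and C5 bears the ring with two fluorines, which stays attached to C5 on the product side. The step drawn here, read from left to right, is a 1,3-dipolar cycloaddition of a sulfine (a thiocarbonyl oxide) to an alkyne. The drawn product holds a five-membered ring of C5, C3, O7, S1 and C2.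

At the saddle point the reacting atoms form a ring of five atoms. That saddle point and the minima on both sides were optimised at B3LYP-D3(BJ)/def2-SVP, and every other level here is a single point on those structures. Before I plan anything around this step, I want two answers. How high is the climb for this pair of molecules? And how far does that number differ from one level to the next on the same structures?

Throughout, energies are given in electronic energy at B3LYP-D3(BJ)/def2-SVP in the gas phase, unless something else is named, and a barrier is counted from the separated molecules. The step faces a 12.9 kcal/mol barrier in electronic energy above the separated molecules at B3LYP-D3(BJ)/def2-SVP in the gas phase. Going from the two starting molecules to the ring, the calculation has a reaction energy of -66.4 kcal/mol in electronic energy between the separate, relaxed molecules of the two sides at B3LYP-D3(BJ)/def2-SVP in the gas phase.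

Now the single points, one name at a time. Two of them carry the same functional name as the optimisation level, each with its own basis set. The one with the Pople-style basis set has a 19.5 kcal/mol barrier in electronic energy above the separated molecules at B3LYP/6-31G(d)//B3LYP-D3(BJ)/def2-SVP in the gas phase. Set against B3LYP-D3(BJ)/def2-SVP, B3LYP/6-31G(d)//B3LYP-D3(BJ)/def2-SVP raises the barrier, counted from the separated molecules, by 6.5 kcal/mol, both in electronic energy in the gas phase. Its figure for the whole reaction is a reaction energy of -59.0 kcal/mol in electronic energy between the separate, relaxed molecules of the two sides at B3LYP/6-31G(d)//B3LYP-D3(BJ)/def2-SVP in the gas phase.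

The second of this pair gives a 20.4 kcal/mol barrier in electronic energy above the separated molecules at B3LYP-D3(BJ)/def2-TZVP//B3LYP-D3(BJ)/def2-SVP in the gas phase. Set against B3LYP-D3(BJ)/def2-SVP, B3LYP-D3(BJ)/def2-TZVP//B3LYP-D3(BJ)/def2-SVP raises the barrier, counted from the separated molecules, by 7.5 kcal/mol, both in electronic energy in the gas phase. For the whole reaction it has a reaction energy of -47.3 kcal/mol in electronic energy between the separate, relaxed molecules of the two sides at B3LYP-D3(BJ)/def2-TZVP//B3LYP-D3(BJ)/def2-SVP in the gas phase.

Three levels with other functional names remain. The first of them, PBE0-D3(BJ)/def2-TZVP, gives a 19.0 kcal/mol barrier in electronic energy above the separated molecules at PBE0-D3(BJ)/def2-TZVP//B3LYP-D3(BJ)/def2-SVP in the gas phase. Set against B3LYP-D3(BJ)/def2-SVP, PBE0-D3(BJ)/def2-TZVP//B3LYP-D3(BJ)/def2-SVP raises the barrier, counted from the separated molecules, by 6.1 kcal/mol, both in electronic energy in the gas phase. Its reaction figure is a reaction energy of -56.3 kcal/mol in electronic energy between the separate, relaxed molecules of the two sides at PBE0-D3(BJ)/def2-TZVP//B3LYP-D3(BJ)/def2-SVP in the gas phase.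

Next, M06-2X/6-311+G(d,p) gives a 17.5 kcal/mol barrier in electronic energy above the separated molecules at M06-2X/6-311+G(d,p)//B3LYP-D3(BJ)/def2-SVP in the gas phase. Set against B3LYP-D3(BJ)/def2-SVP, M06-2X/6-311+G(d,p)//B3LYP-D3(BJ)/def2-SVP raises the barrier, counted from the separated molecules, by 4.6 kcal/mol, both in electronic energy in the gas phase. For the ring as a whole this level has a reaction energy of -63.1 kcal/mol in electronic energy between the separate, relaxed molecules of the two sides at M06-2X/6-311+G(d,p)//B3LYP-D3(BJ)/def2-SVP in the gas phase.

That leaves ωB97X-D/def2-SVP, which gives a 17.6 kcal/mol barrier in electronic energy above the separated molecules at ωB97X-D/def2-SVP//B3LYP-D3(BJ)/def2-SVP in the gas phase. Its reaction figure is a reaction energy of -70.2 kcal/mol in electronic energy between the separate, relaxed molecules of the two sides at ωB97X-D/def2-SVP//B3LYP-D3(BJ)/def2-SVP in the gas phase. Set against B3LYP-D3(BJ)/def2-SVP, ωB97X-D/def2-SVP//B3LYP-D3(BJ)/def2-SVP raises the barrier, counted from the separated molecules, by 4.6 kcal/mol, both in electronic energy in the gas phase. Outside that comparison, ωB97M-V/def2-TZVP, which benchmarks usually find more accurate, gives this step a barrier of 23.1 kcal/mol and a reaction energy of -52.3 kcal/mol on the same geometries.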